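The trifluoromethyl member: `Fc1ccccc1[C:1]#[N+:9][O-:3].FC(F)(F)[C:7]#[CH:4]>>Fc1ccccc1-[c:1]1[n:9][o:3][c:7](C(F)(F)F)[cH:4]1`. The cyclopropyl member: `Fc1ccccc1[C:1]#[N+:9][O-:3].C1CC1[C:7]#[CH:4]>>Fc1ccccc1-[c:1]1[n:9][o:3][c:7](C2CC2)[cH:4]1`.

The pair shown is made of two reactions of a single class: each time, from left to right as drawn, a 1,3-dipolar cycloaddition of a nitrile oxide to an alkyne.

Same in both members: the left-hand side holds the nitrile oxide, with its ortho-fluorophenyl ring on C1, the chain C1-N9-O3, a formal positive charge on N9 and a formal negative charge on O3. Its partner is a terminal alkyne, with C7 triply bonded to C4 and a hydrogen on C4. The right-hand side is one molecule, a five-membered ring running C1, N9, O3, C7, C4 and back to C1, with no formal charges. Two bonds form, the same two in both members: C1-C4 and O3-C7. No bond between the labelled atoms breaks. C1-N9 and C4-C7 are triple bonds on the left-hand side, and the right-hand side draws each as a double bond of the ring.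

The one group that changes sits on C7: a trifluoromethyl group in the trifluoromethyl member, a cyclopropyl ring joined through one of its carbons in the cyclopropyl member. On the left-hand side C7 is the inner alkyne carbon. On the right-hand side C7 is a ring carbon bonded to O3 and C4, and it carries the same group. So on both sides the group stands directly on an atom whose bonds change: C7 is one end of the new bond O3-C7 and one end of C4-C7.

The reaction energies compared are electronic ones, for the gas phase; structures are not part of the comparison: reactants and products are those optimised at B3LYP-D3(BJ)/def2-SVP for both levels; a reaction energy is, for both members, the difference between the separate, relaxed molecules of the two sides, left-hand side subtracted from right-hand side; reaction energies are ranked with their signs, the more negative being the lower, and not ranked at 1.0 kcal/mol or less apart. The trifluoromethyl member's reaction energy at B3LYP/def2-SVP amounts to -78.6 kcal/mol, the cyclopropyl member's to -76.8 kcal/mol; the two differ by 1.8 kcal/mol, with the trifluoromethyl member the lower. At B3LYP-D3(BJ)/def2-SVP the trifluoromethyl member shows a reaction energy of -84.1 kcal/mol, the cyclopropyl member one of -82.9 kcal/mol; the difference comes to 1.2 kcal/mol, and the lower value belongs to the trifluoromethyl member. The difference, the cyclopropyl member's reaction energy less the trifluoromethyl member's, is itself a reaction energy: that of a formal exchange, the cyclopropyl member's reaction run forwards and the trifluoromethyl member's run backwards. On going from B3LYP/def2-SVP to B3LYP-D3(BJ)/def2-SVP the reaction energy of the trifluoromethyl member shifts by -5.5 kcal/mol, the one of the cyclopropyl member by -6.1 kcal/mol; the difference reads +1.8 kcal/mol at B3LYP/def2-SVP and +1.2 kcal/mol at B3LYP-D3(BJ)/def2-SVP and so changes by 0.6 kcal/mol. For this class the count runs over 245 pairs, which draw on 172 reactions: signs aside, the median is 6.4 kcal/mol for a reaction energy's shift and 0.4 kcal/mol for a difference's change, and 0.9 kcal/mol bounds the change in eight pairs out of ten; 162 pairs can be ranked at B3LYP/def2-SVP, and at B3LYP-D3(BJ)/def2-SVP the ranking is unchanged in 144, reversed in none and lost, as too close, in 18; this pair is one of the pairs counted for the class. Looking ahead to the next pair of this class, take the difference as it stands at B3LYP/def2-SVP and use that value at B3LYP-D3(BJ)/def2-SVP: eight pairs out of ten stay within 0.9 kcal/mol; in 144 of the 162 ranked pairs the lower member stays the same; one reaction energy alone shifts by 6.4 kcal/mol in the median, at least double the 0.4 kcal/mol of a difference; the accuracy of either level is not what these counts test. In this pair the difference changes by 0.6 kcal/mol, within the rule's 0.9 kcal/mol; the ranking is the same both times: the trifluoromethyl member lies lower at B3LYP/def2-SVP and at B3LYP-D3(BJ)/def2-SVP.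

How often such an estimate holds was counted on some computed cases of the class; for further cases it may hold less often.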